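`C[N:8]([SiH3:9])[CH:1]=[O:2]>>C/[N:8]=[CH:1]/[O:2][SiH3:9]`

`CC(=O)c1ccc([C:1](=[O:2])[N:8](C)[SiH3:9])cc1>>CC(=O)c1ccc(/[C:1]([O:2][SiH3:9])=[N:8]\C)cc1`

As drawn, from left to right, either reaction is a 1,3-shift of a silyl group from nitrogen to oxygen.

What stays the same in both: the reacting core is an amide unit, with O2 double-bonded to C1, C1 bonded to N8, and N8 carrying a methyl group plus a silyl group attached through Si9. In both reactions, Si9-O2 forms and Si9-N8 breaks. N8-C1 rises to a double bond, and C1-O2 drops to a single bond. The methyl group stays on N8.

The one change is the group on C1. The hydrogen member is a formamide, with a hydrogen atom on C1. The 4-acetylphenyl member is a benzamide: C1 is bonded to a benzene ring, and an acetyl group stands para to that attachment point. Either way, the varied group sits directly on C1, the atom between N8 and O2 whose bonds to both change. It is bonded to neither of those two atoms, nor to Si9. The acetyl carbonyl is drawn alike on both sides.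

Products: each is a silyl imidate, with the silyl group on O2 and the methyl-bearing N8 double-bonded to C1. The hydrogen member's product keeps its hydrogen atom on C1, and the 4-acetylphenyl member's keeps its ring there.

All barriers here are electronic energies in the gas phase; both members' barriers are counted from the reactant at its lowest located minimum; gaps of 1.0 kcal/mol or less are left uncalled; both levels use one set of geometries, optimised at B3LYP-D3(BJ)/def2-SVP.

For the hydrogen member the barrier at B3LYP/def2-SVP is 15.9 kcal/mol, for the 4-acetylphenyl member it is 10.9 kcal/mol; the gap is 5.0 kcal/mol, and the lower barrier is the 4-acetylphenyl member's.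

At B3LYP-D3(BJ)/def2-SVP the barrier is 16.5 kcal/mol for the hydrogen member and 12.0 kcal/mol for the 4-acetylphenyl member; the gap is 4.5 kcal/mol, and the lower barrier is the 4-acetylphenyl member's.

Set against B3LYP/def2-SVP, B3LYP-D3(BJ)/def2-SVP moves the hydrogen member's barrier by +0.6 kcal/mol and the 4-acetylphenyl member's by +1.1 kcal/mol; the 4-acetylphenyl member's barrier less the hydrogen member's makes a gap of -5.0 kcal/mol before the change and of -4.5 kcal/mol after, a move of 0.5 kcal/mol.

Over 244 counted pairs, made of 171 reactions of this class, the median size of a barrier's move is 1.0 kcal/mol, that of a gap's move 0.2 kcal/mol; 0.5 kcal/mol or less is the move of eight gaps in ten; where the gap is called at B3LYP/def2-SVP, in 166 pairs, the order holds at B3LYP-D3(BJ)/def2-SVP in 157, turns in none and is too close to call in 9; the count takes in this pair too.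

Should a further pair of this class come up, carry the gap over from B3LYP/def2-SVP to B3LYP-D3(BJ)/def2-SVP unchanged and allow 0.5 kcal/mol, which covers eight cases of ten; the barriers themselves move at least twice as far: 1.0 kcal/mol in the median against 0.2 kcal/mol; these numbers are on the change of level alone, not on how true either level is.

The gap of this pair moves by 0.5 kcal/mol, which lies within the 0.5 kcal/mol that covers eight cases of ten; the 4-acetylphenyl member has the lower barrier at B3LYP/def2-SVP and at B3LYP-D3(BJ)/def2-SVP alike: the order holds.

How often such an estimate holds was counted on some computed cases of the class; for further cases it may hold less often.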